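Which groups stand on the reacting atoms of `C[S@:3](=[N:4]S(=O)(=O)c1ccco1)[C:7](C)(C)[CH3:5]>>C[S:3][NH:4]S(=O)(=O)c1ccco1.C[C:7](C)=[CH2:5]`? As drawn, from left to right, this step is a syn elimination of a sulfilimine over five centres, the nitrogen taking the beta hydrogen, giving an alkene and a sulfenamide.

In `C[S@:3](=[N:4]S(=O)(=O)c1ccco1)[C:7](C)(C)[CH3:5]`, S3 carries three partners: a methyl group, the tert-butyl carbon C7, and N4, joined to it by a double bond as drawn. The drawing marks S3 as a stereocentre. Besides S3, N4 carries a sulfonyl group, whose sulfur bears two oxygens and a furan ring, joined through the ring carbon next to the ring oxygen.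

What stands on the carbon side? C7 bears S3, C5 and two further methyl groups. C5 is itself one of the three methyl carbons of the tert-butyl group, and H5 is one of the three hydrogens on C5.

Which drawn bonds are made and lost? One bond forms and two break: H5-N4 forms, while H5-C5 and C7-S3 break.

What is new in the products? The alkene `[CH2:5]=[C:7](C)C` has a new double bond, as C5-C7 rises to a double bond, and C7 now bears two methyl groups and C5. In the sulfenamide `C[S:3][NH:4]S(=O)(=O)c1ccco1`, N4 now bears the former H5 and is joined to S3 by a single bond. S3 now bears the methyl group and N4, and its stereocentre mark is gone.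

Counted from the reactant at its lowest located minimum: electronic energies, gas phase, geometries from B3LYP-D3(BJ)/def2-SVP throughout. The barrier of this step: 19.4 kcal/mol at B3LYP/def2-SVP; 20.4 kcal/mol at B3LYP-D3(BJ)/def2-SVP; the move, +1.0 kcal/mol. In its class the 95 steps computed alike have a median move of 0.0 kcal/mol; the middle eight tenths reach from -0.8 kcal/mol to +0.8 kcal/mol: this step lies over the upper end of that span. A small median move, 0.0 kcal/mol: the allowance is what to mind; on a next step computed alike the B3LYP/def2-SVP barrier and the class's median together estimate the barrier that B3LYP-D3(BJ)/def2-SVP would give, allowance 0.8 kcal/mol: eight of ten or more of the steps counted came within the allowance. With no median added, this step's two barriers, 19.4 kcal/mol and 20.4 kcal/mol, are 1.0 kcal/mol apart; once the median is added the distance is 1.0 kcal/mol (the sum: 19.4 kcal/mol): outside the allowance. This step belongs to the 95 steps counted. B3LYP-D3(BJ)/def2-SVP puts this step's barrier too low: on the same geometries ωB97M-V/def2-TZVP gives 32.6 kcal/mol.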